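In the reaction `[c:5]1c(ccc(c1OC[CH:6]=[CH2:7])C(=O)O)N1C(=O)C=CC1=O>>OC(c1c2[c:5](c(N3C(=O)C=CC3=O)cc1)[CH2:7][CH:6]CO2)=O`, C5 is a carbon of the benzene ring that bears neither hydrogen nor substituent, and it stands between the ring carbon carrying the maleimide nitrogen and the ring carbon carrying the ether oxygen. The carboxylic acid group sits on the next ring carbon beyond the one with that oxygen. From the oxygen, the allyl group runs through a methylene group to C6, which is double-bonded to the terminal C7. The drawing shows a closure of a six-membered ring by an aryl radical at an allyl group. As drawn, C7-C5 forms and no bond breaks, while C7-C6 drops to a single bond. In the product, the unpaired electron sits on C6. How close are C7 and C5 in the transition state, and how far has the allyl double bond stretched there? The computed geometry has a C7-C5 length of 2.33 Å in the transition structure and C7-C6 at 1.35 Å at the saddle. The drawn double bond appears as C7-C6 at 1.32 Å at the reactant end. The ring-closed structure shows C7-C6 measuring 1.48 Å at the path's product end and C7-C5 at 1.51 Å at the path's product end. How high is the barrier, and where does the step lie in energy? For these questions, counting starts at the reactant-side minimum, with gas-phase electronic energy. The geometries and energies were produced by OrbMol v2 (a neural network potential). The ring closure meets a barrier that comes to 7.3 kcal/mol. The calculation pairs this with a -37.5 kcal/mol reaction energy from start to end of the path. The path was traced from one starting conformer. The potential was built to copy ωB97M-V with def2-TZVPD.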